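What do the two structures in `[CH:6]#[N+:9][S-:5].Cc1cccc([C:7](C)=[O:8])c1>>Cc1cccc([C@:7]2(C)[S:5][N:9]=[CH:6][O:8]2)c1` tell us about which atoms join up, and what does the product look like?

Start with what sits on the atoms that react. C6 carries one hydrogen and a triple bond to N9, and N9 carries S5; in this small molecule, `[CH:6]#[N+:9][S-:5]`, N9 bears a formal plus charge and S5 a formal minus charge. C7, in `C[C:7](=[O:8])c1cccc(C)c1`, holds a methyl group and a benzene ring and is double-bonded to O8; the benzene ring has a methyl group of its own, meta to C7.

The step drawn here, read from left to right, is a 1,3-dipolar cycloaddition of a nitrile sulfide to a carbonyl group.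

The nitrile sulfide supplies C6, N9 and S5 as its three-atom unit, and the carbonyl group supplies C7 and O8. Two bonds form: C6-O8 joins the nitrile carbon to the carbonyl oxygen, and S5-C7 joins the sulfur to the carbonyl carbon. The product, `Cc1cccc([C@@:7]2(C)[O:8][CH:6]=[N:9][S:5]2)c1`, is a single molecule holding a five-membered ring, in which C7 is bonded to S5, S5 to N9, N9 to C6, C6 to O8 and O8 to C7. No bond disappears from the drawing outright, but C6-N9 drops to a double bond and O8-C7 drops to a single bond. The product has no formal charges. C7 carries four different groups, the methyl group, the aryl ring, S5 and O8, and the drawing gives it one definite configuration.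

The geometries come from B3LYP-D3(BJ)/def2-SVP and stay the same at both levels; electronic energies in the gas phase are used throughout; by reaction energy is meant the difference between the separate, relaxed molecules of the two sides. This step's reaction energy is -29.2 kcal/mol at B3LYP-D3(BJ)/def2-SVP and -36.1 kcal/mol at ωB97M-V/def2-TZVP, a shift of -6.9 kcal/mol. Within the class, over 63 counted steps, the median shift is -8.3 kcal/mol and eight of ten fall between -10.0 kcal/mol and -6.9 kcal/mol; this step is among those counted and lies at the upper end of that span. For a further step in this class, take 8.3 kcal/mol off its reaction energy at B3LYP-D3(BJ)/def2-SVP to estimate the one at ωB97M-V/def2-TZVP, give or take 1.7 kcal/mol, that span's farthest reach from its median; it is the shift's spread that the margin measures: how near either level comes to the true value is another matter. Worked on this step, -29.2 kcal/mol less 8.3 kcal/mol makes -37.5 kcal/mol, against -36.1 kcal/mol at ωB97M-V/def2-TZVP, a gap of 1.4 kcal/mol, inside the margin.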